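`CO[C:3](=O)[C@@:6]1(C)[CH:8]=[CH:7][CH:1]=[C:4]1OC(C)C>>CO[C:3](=O)[C@@H:8]1[C:6](C)=[C:4](OC(C)C)[CH:1]=[CH:7]1`

`COC[C:4]1=[CH:1][CH:7]=[CH:8][C@@:6]1(C)[C:3](=O)OC>>COC[C:4]1=[C:6](C)[C@H:8]([C:3](=O)OC)[CH:7]=[CH:1]1`

Taken from left to right as drawn, each of the two reactions is a [1,5]-sigmatropic shift of an acyl group around a cyclopentadiene ring.

Same in the isopropoxy member and the methoxymethyl member: each side of each reaction is a five-membered carbon ring with a methyl group and the ester group on it. On the left-hand side, C6 is the saturated ring carbon, and it carries the methyl group and also the ester group, through the ester carbon C3. On the right-hand side, the methyl group stays on C6 and the ester group stands on C8. Bond changes, for both members alike: C3-C8 forms and C3-C6 breaks. In the ring, C6-C4 rises to a double bond and C7-C1 rises to a double bond. C8-C7 drops to a single bond and C1-C4 drops to a single bond. The one changed group is the one on C4: isopropoxy, bound through its oxygen, in the isopropoxy member, and methoxymethyl, bound through its methylene carbon, in the methoxymethyl member. It stands on C4 on both sides. C4 is an atom whose ring bonds change, and it is next to C6, an end of the broken bond. C8, the ring end of the new bond, is one atom further off, with C6 between it and C4.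

For both members the reaction energy is taken between the reactant and the product, each at its lowest located minimum, right-hand side less left-hand side; what is compared throughout is the reaction energy at B3LYP-D3(BJ)/def2-SVP in the gas phase; reaction energies are ranked with their signs, the more negative being the lower, and not ranked at 1.0 kcal/mol or less apart; structures are not part of the comparison: reactants and products are those of B3LYP-D3(BJ)/def2-SVP, and so are the harmonic frequencies; in the free energies the temperature is 298.15 K and each molecule is an ideal gas at 1 atm.

For the reaction energy in electronic energy the calculation returns -0.2 kcal/mol for the isopropoxy member and -1.2 kcal/mol for the methoxymethyl member; neither is named as the lower, since 1.0 kcal/mol is too close to call.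

Taken in free energy, the reaction energy is -1.4 kcal/mol in the isopropoxy member's case and -2.7 kcal/mol in the methoxymethyl member's; the methoxymethyl member's reaction energy is the lower of the two, by 1.3 kcal/mol.

The difference, the methoxymethyl member's reaction energy less the isopropoxy member's, is what a formal exchange would cost or give: the methoxymethyl member's reaction forwards together with the isopropoxy member's backwards.

On going from electronic energy to free energy the reaction energy of the isopropoxy member shifts by -1.2 kcal/mol, the one of the methoxymethyl member by -1.5 kcal/mol; with its sign, the difference is -1.0 kcal/mol before and -1.3 kcal/mol after the change, 0.3 kcal/mol apart.

Within the class (126 counted pairs from 121 reactions), one reaction energy shifts by 0.8 kcal/mol and a pair's difference by 0.4 kcal/mol (median sizes); in eight pairs out of ten the difference changes by 1.1 kcal/mol at most; 60 pairs can be ranked in electronic energy, and in free energy the ranking is unchanged in 49, reversed in none and lost, as too close, in 11; the pairs counted for the class include this pair.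

Given a further pair from this class, carry the difference in electronic energy over unchanged; eight times out of ten the difference in free energy lies within 1.1 kcal/mol of that; the ranking is kept in 49 of 60 ranked pairs; a difference changes by 0.4 kcal/mol in the median, a reaction energy on its own shifts by 0.8 kcal/mol: at least twice as much; agreement between the two settings is counted; the accuracy of the harmonic treatment is a separate matter.

For this pair the rule is off by 0.3 kcal/mol, a miss within the 1.1 kcal/mol that covers eight pairs in ten; the call is too close in electronic energy; in free energy the lower reaction energy belongs to the methoxymethyl member.

How often such an estimate holds was counted on some computed cases of the class; for further cases it may hold less often.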